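`C/[N:8]=[N+:3](\C)[N-:4]c1ccc(F)cc1.C[C:7]#[CH:2]`

The ring of atoms in which the bonds change has five members, N8, N3, N4, C7 and C2, and the reaction as drawn assembles it from two molecules: `C/[N:8]=[N+:3](\C)[N-:4]c1ccc(F)cc1.C[C:7]#[CH:2]>>C[N:8]1[N:3](C)[N:4](c2ccc(F)cc2)[C:7](C)=[CH:2]1`. One molecule is an open chain of three nitrogen atoms, N8, N3 and N4, with a double bond between N8 and N3, a formal positive charge on the middle atom N3 and a formal negative charge on N4. N8 and N3 each carry a methyl group, and N4 carries a phenyl ring with fluorine at the para position. The other molecule is propyne, whose triple bond joins C2, which bears a hydrogen, to C7, which bears a methyl group. The two end atoms of the nitrogen chain attack the two alkyne carbons: N8-C2 forms, and N4-C7 forms. In the same step N8-N3 drops to a single bond, and C2-C7 drops to a double bond. The product contains a new five-membered ring with three nitrogen atoms in a row. In it C2 bears N8 and its hydrogen, C7 bears N4 and its methyl group, and N3 and N4 carry no formal charge.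

This reaction's class has a card (a summary in numbers, counted over reactions of one class), which rests on 47 reactions of our own computing; each is, as drawn, a 1,3-dipolar cycloaddition of an azimine to an alkyne; these reactions all pair an azimine that bears methyl groups on its middle nitrogen and one end nitrogen and a group on the other, with a terminal alkyne; of each the card counts the path that bonds the substituted carbon of the alkyne to the end nitrogen of the dipole that bears no methyl group; each holds 15 to 19 non-hydrogen atoms in all. At ωB97M-V/def2-TZVP//B3LYP-D3(BJ)/def2-SVP in the gas phase, all energies are electronic; a barrier counts from the separated molecules. The card's median barrier is 15.1 kcal/mol, and eight of ten of its barriers lie between 11.3 kcal/mol and 17.7 kcal/mol. The card's test on itself: each member is left out in turn and given the median of the others; the mean absolute error is 2.4 kcal/mol, and 51% of the estimates lie within two kcal/mol. The card's estimate for this reaction, made without it, comes to 15.0 kcal/mol. For this reaction the calculation gives a barrier of 15.6 kcal/mol. This reaction's barrier falls inside the span of eight of ten of the card's barriers. Estimate and calculation lie 0.6 kcal/mol apart, the estimate too low; on the mean the card errs by 2.4 kcal/mol, so this miss is the smaller. At the saddle point, for N8-C2 eight of ten of the card's reactions have 1.96 Å to 2.06 Å, the card estimates 2.01 Å, and the calculation gives 2.01 Å; for N4-C7 eight of ten of the card's reactions have 2.24 Å to 2.46 Å, the card estimates 2.33 Å, and the calculation gives 2.24 Å. Of the two forming bonds, estimate and calculation have the same one as the longer: N4-C7.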